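Bonds to make and break, straight from `C[C@@:6]1([CH:2]=O)[CH:8]=[CH:5][CH:7]=[C:4]1C1CCCC1>>C[C:6]1=[C:4](C2CCCC2)[CH:7]=[CH:5][C@H:8]1[CH:2]=O`: C2-C8 forms and C2-C6 breaks. The step drawn here, read from left to right, is a [1,5]-sigmatropic shift of an acyl group around a cyclopentadiene ring. Start with the reactant. Its cyclopentadiene ring has five carbons. Going round it: C6, C8, C5, C7, C4, then back to C6. C8-C5 and C7-C4 are the two ring double bonds, and C5-C7 is the single bond joining them. C6 is the one ring atom with four single bonds. It carries a methyl group and a formyl group, and with its two ring neighbours, C8 and C4, that makes four different substituents, so C6 is a stereocentre, drawn with a defined configuration. The formyl carbon is C2, which bears one hydrogen and a double bond to oxygen. C8, C5 and C7 each bear one hydrogen. C4 bears none; it carries a cyclopentyl group, a saturated ring of five carbons that none of the bond changes touch.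

Now the changes, bond by bond. C2 keeps its oxygen and its hydrogen and exchanges one carbon partner for another: C2-C6 breaks, C2-C8 forms. Four ring bonds change as well. C6-C4 rises to a double bond. C5-C7 rises to a double bond. C8-C5 drops to a single bond. C7-C4 drops to a single bond.

What is new in the product: the ring double bonds are C6-C4 and C5-C7, so the methyl group and the cyclopentyl group stand on the two ends of one double bond. C8 bears the formyl group and its hydrogen, and it is the stereocentre here, again with a defined configuration. Nothing enters or leaves: the product is an isomer of the reactant.

B3LYP-D3(BJ)/def2-SVP for energies, geometries and harmonic frequencies alike, an ideal gas at 298.15 K and 1 atm; in this class one molecule passes through the saddle point, and barriers count from the reactant at its lowest located minimum. A Gibbs free energy of activation adds to the electronic barrier the changes in zero-point energy, thermal enthalpy and, times minus the temperature, entropy. This reaction's barrier: 15.0 kcal/mol in electronic energy, 14.2 kcal/mol in free energy; the correction is -0.8 kcal/mol. 145 reactions counted for the class: a median correction of -0.6 kcal/mol, four in five between -1.4 kcal/mol and +0.1 kcal/mol; here it lies inside that range. What to try on a further reaction of the class: take off 0.6 kcal/mol, allow a margin of 0.8 kcal/mol; at least four cases in five stayed inside that. Here: 14.4 kcal/mol with the median correction, 14.2 kcal/mol by the calculation: 0.2 kcal/mol apart, inside the margin.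

How often such an estimate holds was counted on some computed cases of the class; for further cases it may hold less often.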